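A: What does moving the ring nitrogen of the pyridyl group by one position do to the barrier of `C[C@H:8]1[C:4](=O)[CH:7]=[C:3]1c1ccccn1>>C/[CH:8]=[C:3](\c1ccccn1)[CH:7]=[C:4]=O`, set beside `C[C@@H:8]1[C:4](=O)[CH:7]=[C:3]1c1cccnc1>>C/[CH:8]=[C:3](\c1cccnc1)[CH:7]=[C:4]=O`?

B: Walk me through the drawing before any energy. Which bonds change, and where does the varied group sit?

A: The carbon ring of the reactant has four members. C4-C8 breaks, and the ring opens to a chain. C3-C8 rises to a double bond, C4-C7 rises to a double bond, and C7-C3 drops to a single bond. C8 carries the methyl group and C4 the carbonyl oxygen in both members.

B: And the pyridyl group?

A: It stands on C3 in both members, and C3 is bonded to C8, one end of the bond that breaks. The nitrogen is what moves. In the 2-pyridyl member it is bonded to the pyridine carbon attached to C3; in the 3-pyridyl member one carbon lies between them.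

B: So two questions are open. Does this shift reach the barrier? Does it reach the breaking bond at the transition state?

A: Take the energies now: the level is ωB97M-V/def2-TZVP//B3LYP-D3(BJ)/def2-SVP in the gas phase and the energies are given in electronic energy, unless something else is named; a barrier is counted from the reactant at its lowest located minimum. In the calculation, going from the 3-pyridyl member to the 2-pyridyl member raises the barrier in electronic energy above the reactant at its lowest located minimum at ωB97M-V/def2-TZVP//B3LYP-D3(BJ)/def2-SVP in the gas phase by 1.1 kcal/mol, from 27.8 kcal/mol to 28.9 kcal/mol.

B: Now the saddle points. Begin with C4-C8, the one bond that breaks as drawn.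

A: Here by bond order is meant the Wiberg bond order in the IAO basis, at B3LYP-D3(BJ)/def2-SVP. Looking at that bond in the two optimised structures, the two members are about the same in the C4-C8 distance and the share of its change in bond order that C4-C8 has made, all at the transition state.

B: Where does each transition state stand on its path?

A: Along the path, the transition state is central in both members.

B: And the far end of the step, at the open-chain products?

A: Computed for the two ends of the step, the reaction energy in electronic energy between the reactant and the product, each at its lowest located minimum at ωB97M-V/def2-TZVP//B3LYP-D3(BJ)/def2-SVP in the gas phase for the 3-pyridyl member, 1.5 kcal/mol, is lower than that for the 2-pyridyl member, 2.8 kcal/mol.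

B: One more look, with the barriers at the level used for the geometries?

A: As computed, the barrier in electronic energy above the reactant at its lowest located minimum at B3LYP-D3(BJ)/def2-SVP in the gas phase for the 3-pyridyl member, 25.0 kcal/mol, and that for the 2-pyridyl member, 25.7 kcal/mol, are about the same.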